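The question: trace the ring opening drawn below from the reactant end of the path to the product end, and state where its transition state lies and how high it stands.

At the reactant end of the path lies `CCCC1=CC(C)(C)SC=C1`, a six-membered ring with one sulfur atom. With its labels it reads `CCC[C:4]1=[CH:2][C:3](C)(C)[S:6][CH:7]=[CH:5]1`. Going round the ring, S6 is joined to C3, C3 to C2, C2 to C4, C4 to C5, C5 to C7, and C7 to S6. C3 is saturated and carries two methyl groups, and C4 carries the propyl chain. C2-C4 and C5-C7 are drawn double; S6-C3, S6-C7, C3-C2 and C4-C5 are drawn single.

The reaction as drawn is `CCC[C:4]1=[CH:2][C:3](C)(C)[S:6][CH:7]=[CH:5]1>>CCC/[C:4]([CH:2]=[C:3](C)C)=[CH:5]/[CH:7]=[S:6]`. The step drawn here, read from left to right, is a six-electron ring opening of a 2H-thiopyran, in which the bond from sulfur to the saturated ring carbon breaks, to an open-chain thiocarbonyl compound with a cis middle double bond.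

Reading the two sides against each other, S6-C3 breaks. S6-C7, C3-C2 and C4-C5 each rise to a double bond, and C2-C4 and C5-C7 each drop to a single bond. In the open chain, C7 stands doubly bonded to S6 at one end, and C3 stands with its two methyl groups at the other end. The propyl chain stays on C4.

The bond to watch along the path is S6-C3, the one that breaks. Here the level is B3LYP-D3(BJ)/def2-SVP in the gas phase, energies are told in electronic energy and a barrier is measured from the minimum at the reactant end of the path, save where something else is named. By bond order is meant the Wiberg bond order in the IAO basis.

Look at S6-C3 and the energy: 2% into the stretch of the path in which the bonds change, the electronic energy at B3LYP-D3(BJ)/def2-SVP in the gas phase stands at 5.0 kcal/mol above the minimum at the reactant end of the path; S6-C3 is 2.00 Å long (bond order 0.89).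

How far along the stretch does S6-C3 reach the midpoint of its change? S6-C3 has made half of its change by 50% of the stretch of the path in which the bonds change. The path runs in one stage.

Where does the transition state lie? The transition state comes at 67% of the stretch of the path in which the bonds change. The atoms to read there are again S6 and C3: 67% into the stretch of the path in which the bonds change, the electronic energy at B3LYP-D3(BJ)/def2-SVP in the gas phase stands at 22.4 kcal/mol above the minimum at the reactant end of the path; S6-C3 is 2.65 Å long (bond order 0.27). The path goes on beyond the point at 67% of that stretch: the energy there is still 4.7 kcal/mol above the minimum at the product end of the path. The calculation finds a reaction energy of 17.7 kcal/mol between the minima at the two ends of the path, in electronic energy at B3LYP-D3(BJ)/def2-SVP in the gas phase.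

How high is the barrier of the step? The computed climb comes out as a 22.4 kcal/mol barrier above the minimum at the reactant end of the path, in electronic energy at B3LYP-D3(BJ)/def2-SVP in the gas phase. Beside it stands a 30.6 kcal/mol barrier above the minimum at the reactant end of the path, in electronic energy at ωB97M-V/def2-TZVP//B3LYP-D3(BJ)/def2-SVP in the gas phase.

How far has the bond change come at the transition state? Judged by how far the bond change has come at the transition state, 74% (under 40% early, over 60% late), the transition state is late; the per cent of the stretch says where it lies on the way, which is another measure.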